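Let us read the bonds that change off the drawing: `C/[CH:1]=[C:8](C)/[N:3]=[C:6](/N)O>>C[CH:1]1[N:3]2[C:6](N)(O)[C:8]21C`. On the left we have an open chain, a methyl-bearing alkene carbon tied through nitrogen to an imine-type carbon that carries an amino and a hydroxyl group. On the right the chain is folded into two fused three-membered rings. Two bonds form, C6-C8 and C1-N3, and both drawn double bonds are single on the product side.

The Wiberg bond orders (IAO basis, at B3LYP-D3(BJ)/def2-SVP) of the bonds that change, each at the reactant end of the path, at the transition state and at the product end: C6-C8 0.01, 0.72, 0.94; C1-N3 0.05, 0.42, 0.94; C8-C1 1.79, 1.35, 0.98; C6-N3 1.71, 1.19, 0.92.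

C6-C8 joins the carbon bearing the amino and hydroxyl groups to the methyl-substituted alkene carbon, while C1-N3 ties the outer alkene carbon to the nitrogen. For these two the calculation finds that among the bonds that form or break the one furthest along at the transition state is C6-C8, which forms, at 76% of its change in bond order; the one least far along is C1-N3, which forms, at 41%.

Over the bonds that form or break (C6-C8 and C1-N3), and not over those that only change their order, the synchronicity at the transition state comes to 0.70; at 1 all of them would have gone through the same share of their change in bond order.

Again reactant end, transition state, product end of the path: the labelled atoms' IAO charges, at B3LYP-D3(BJ)/def2-SVP, in e: C8 0.11, 0.07, 0.05; C1 -0.18, 0.00, -0.01; N3 -0.37, -0.47, -0.36; C6 0.43, 0.41, 0.39.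

C1 is the outer alkene carbon of the chain, the one with a hydrogen and a methyl group on it, and in the product it is a ring carbon next to nitrogen. In the computed charges, the largest shift toward positive charge among the labelled atoms on the way to the transition state is C1's: 0.18 e.

Reactant end of the path, transition state, product end: in that order, the sum of the Wiberg orders of the changing bonds that end at one atom: C1 (C1-N3 and C8-C1): 1.84, 1.77, 1.92, the transition state's neither the lowest nor the highest of the three by as much as 0.10.

With the four reacting atoms closing a ring of four at the transition state, we write the cost of making C6-C8 and C1-N3 on the board, and it comes out as a barrier of 70.5 kcal/mol in electronic energy above the minimum at the reactant end of the path at ωB97M-V/def2-TZVP//B3LYP-D3(BJ)/def2-SVP in the gas phase.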